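Which groups sit at the reacting atoms, as drawn? The step reads `C[C:1](=[O:8])[O:3][C@H:6]1[C@@H](CO)O[C@@H](Nc2ncnc(N)c2[S@@+]([O-])c2ccccc2)[C@@H:7]1O>>[OH:8][C:1](C)=[O:3].Nc1ncnc(N[C@@H]2O[C@H](CO)[CH:6]=[C:7]2O)c1[S@@+]([O-])c1ccccc1`. The reactant is built on a five-membered ring that holds one oxygen atom. C6 carries the acetate group through O3, and within that group C1 bears the carbonyl oxygen O8. Beside C6 stands C7, which carries a hydroxyl group and H7. The other ring neighbour of C6 bears a hydroxymethyl group. The other ring neighbour of C7 bears the nitrogen link to a pyrimidine with a sulfoxide on it. As drawn, the step is a loss of acetic acid from an acetate.

What must change? Two bonds must break, O3-C6 and C7-H7, and one must form, O8-H7. In the drawn products C1-O8 falls to a single bond, C1-O3 rises to a double bond, and C6-C7 becomes a double bond.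

What should these groups do to the barrier? The forecaster pictured the carbon-oxygen bond at C6 stretching so that C6 would gain some cationic character. The forecaster reasoned that a secondary C6 would help. The forecaster thought that the ring oxygen and hydroxymethyl group nearby would offer little stabilisation. The forecaster argued that the hydroxyl on C7 would acidify H7 slightly and lower the barrier a little. The forecaster expected H7 to sit roughly central between C7 and O8, at like distances from both.

What do the bonds measure, then? The reactant has O3-C6 at 1.44 Å at the reactant end of the path and C7-H7 measuring 1.09 Å at the path's reactant end. The product acid has O8-H7 measuring 0.97 Å at the path's end. The saddle point shows 1.31 Å for O8-H7 and 2.03 Å for O3-C6 and 1.31 Å for C7-H7. The guess of 1.30 Å for O8-H7 turned out 0.01 Å too short. The guess of 1.30 Å for C7-H7 lay 0.01 Å too short.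

How much bonding do these lengths leave? The bond orders are of Wiberg's kind, from GFN2-xTB. Around H7 the calculation returns an O8-H7 bond order of 0.37 in the transition structure and a C7-H7 bond order of 0.45. Inside the acetate group the saddle point has a C1-O8 bond order of 1.40 and a C1-O3 bond order of 1.50. For the link to the ring and the ring bond beside it, the computed structure shows an O3-C6 bond order of 0.30 and a C6-C7 bond order of 1.33.

How high is the barrier that all this costs? The scale is gas-phase free energy (298 K and 1 atm, low modes after Grimme), from the starting minimum. A neural network potential named OrbMol v2 supplied both geometries and energies. The potential imitates ωB97M-V in def2-TZVPD. Every electronic energy carries a correction from a small network taught on like steps at the potential's target DFT level. The step requires a 40.6 kcal/mol barrier. The blind forecast of 44.0 kcal/mol for the barrier came out 3.4 kcal/mol too high. The barrier belongs to one initial conformer.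

One question remains: where do the products lie? The calculation records an energy change of -3.7 kcal/mol, from one end of the path to the other, with the products still together as one complex. The thermal terms stem from the uncorrected potential.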